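Notes for later. Start at the reactant end of the path, where every bond stands as drawn on the left: `C[C@@H:9]1[O:5][C:4](=O)[CH2:8][CH:1]=[C:3]1c1cccc(C(F)(F)F)c1>>C/[CH:9]=[C:3](/c1cccc(C(F)(F)F)c1)[CH:1]=[CH2:8].O=[C:4]=[O:5]`.

Walk round the ring on the left. C9 carries the methyl group and one hydrogen and is joined to the ring oxygen O5. O5 goes on to the carbonyl carbon C4, C4 to the methylene carbon C8, and C8 to C1. C1 is double-bonded to C3, which carries the aryl ring, with the trifluoromethyl group meta on it, and closes back onto C9. The drawn ring has six members.

Now the right-hand side. The ring is gone and there are two molecules. C4 keeps O5 and its carbonyl oxygen and leaves as carbon dioxide. The other four ring carbons stay as one open chain, in the sequence C9, C3, C1, C8, with the methyl group still on C9, the aryl ring still on C3, and C8 as the methylene end. Hydrogens stay put: C8 has two on both sides, C1 and C9 one each. C9 is a stereocentre on the left and a double-bond carbon on the right.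

Bond by bond: C8-C4 breaks and C9-O5 breaks, so two bonds break. C8-C1 rises to a double bond, C3-C9 rises to a double bond, and O5-C4 rises to a double bond. C1-C3 drops to a single bond. Every bond of the ring is on that list.

The step drawn here, read from left to right, is a retro-hetero-Diels-Alder loss of carbon dioxide from a 3,6-dihydro-2-pyranone to a diene.

Open questions. Where on the path does the transition state lie? How high is it? Do C8-C4 and C9-O5 break in one go, or one after the other, and which has got further at the transition state?

The convention for everything below: unless something else is named, an energy here is an electronic energy at B3LYP-D3(BJ)/def2-SVP in the gas phase, and a barrier is counted from the minimum at the reactant end of the path. By bond order is meant the Wiberg bond order in the IAO basis.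

Look at C8-C4 and C9-O5 in the ring: 3% into the stretch of the path in which the bonds change, the electronic energy at B3LYP-D3(BJ)/def2-SVP in the gas phase stands at 14.6 kcal/mol above the minimum at the reactant end of the path; C8-C4 is 1.53 Å long (bond order 0.94), C9-O5 is 1.61 Å long (0.83).

Now the top of the climb. Where does it come? The transition state comes at 55% of the stretch of the path in which the bonds change. Judged by how far the bond changes have come, the transition state is central.

The thing to read at this spot is the same pair of ring bonds, with the energy beside them: 55% into the stretch of the path in which the bonds change, the electronic energy at B3LYP-D3(BJ)/def2-SVP in the gas phase stands at 44.5 kcal/mol above the minimum at the reactant end of the path; C8-C4 is 1.81 Å long (bond order 0.58), C9-O5 is 2.20 Å long (0.25). At 55% of that stretch the path is not yet at its end: the energy there lies 42.1 kcal/mol above the minimum at the product end of the path. The step has a reaction energy in electronic energy between the minima at the two ends of the path at B3LYP-D3(BJ)/def2-SVP in the gas phase that comes to 2.4 kcal/mol.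

How high is the barrier for the step? The path carries a 44.5 kcal/mol barrier in electronic energy above the minimum at the reactant end of the path at B3LYP-D3(BJ)/def2-SVP in the gas phase. Beside it stands a 50.6 kcal/mol barrier in electronic energy above the minimum at the reactant end of the path at ωB97M-V/def2-TZVP//B3LYP-D3(BJ)/def2-SVP in the gas phase.

And the question of sequence? Along the path the bonds change in one stage. Along the path C9-O5 changes before C8-C4. Which of the two has got further at the saddle point? At the transition state, C8-C4 is less advanced than C9-O5. Where does each one reach its midpoint? C9-O5 is half changed at 42% of the stretch of the path in which the bonds change, and C8-C4 is half changed at 61% of that stretch.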